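`C[N+:3](C)([O-:6])[CH2:2][C:8]#[C:7]c1ccco1`

Two methyl groups sit on N3 and a furan ring sits on C7 in the step `C[N+:3](C)([O-:6])[CH2:2][C:8]#[C:7]c1ccco1>>C[N:3](C)[O:6][C:7](c1ccco1)=[C:8]=[CH2:2]`.

The step drawn here, read from left to right, is a [2,3] shift of propargylamine N-oxides to O-allenyl hydroxylamines.

What surrounds N3 in the reactant? N3 bears a formal positive charge and holds O6, which bears a formal negative charge, and C2, a methylene carbon.

Where does the chain lead from C2? C2 is joined to C8, C8 is triple-bonded to C7, and C7 holds the furan ring through the ring carbon next to the ring oxygen.

Which bonds change? The C7-O6 bond forms and the C2-N3 bond breaks. C8-C2 rises to a double bond. C7-C8, triple in the reactant, is double in the product.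

What does the product look like at these atoms? C2, C8 and C7 make up an allene with C2 as its methylene end. O6 links N3 to C7, and neither N3 nor O6 bears a formal charge.

Every structure stays as optimised in the gas phase; a solvent model changes the energy alone; the zero of every barrier is the reactant at its lowest located minimum; barriers are told in electronic energy, at B3LYP-D3(BJ)/def2-SVP.

In the gas phase this step's barrier is 14.3 kcal/mol; in a conductor-like polarizable continuum model of toluene it is 16.6 kcal/mol: a change of +2.3 kcal/mol.

Looking at all 36 counted steps of this class, the same change of medium shifts the barrier by +1.6 kcal/mol in the median, and by +1.1 kcal/mol to +2.5 kcal/mol in eight of ten; this step is one of the counted; it lies within that span.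

Where a further step of this class comes in, to get the barrier in the conductor-like model of toluene, add 1.6 kcal/mol to the one in the gas phase; the margin on that is 0.9 kcal/mol, the span's greatest distance from the median; the margin tells how well the one medium's barrier can stand in for the other's, nothing on the continuum model's accuracy; at 0.9 kcal/mol the margin is over half of the median's 1.6 kcal/mol: the rule says which way the barrier shifts rather than how far.

Worked through for this step, 14.3 kcal/mol plus 1.6 kcal/mol equals 15.9 kcal/mol; computed in the conductor-like model of toluene, the barrier is 16.6 kcal/mol; the two lie 0.7 kcal/mol apart, inside the margin; the barrier in the gas phase, left as it is, lies 2.3 kcal/mol from the value computed in the conductor-like model of toluene. With the geometries unchanged, a better level, ωB97M-V/def2-TZVP, gives this step a gas-phase barrier of 24.5 kcal/mol.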